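Drawn as `O=[CH:9][NH:6]CCO>>[H][H].O=[C:9]=[N:6]CCO`, the step starts from a formamide in which C9 carries a doubly bonded oxygen and the hydrogen H9, while N6 carries the hydrogen H6 and a hydroxyethyl chain. Steps of two public data sets, computed anew, with the same pattern of forming, breaking and order-changing bonds between the same elements make up its class. No formal charge stands on any atom of the three species. The two reacting hydrogens sit on neighbouring heavy atoms, joined through the N6-C9 bond, with H9 on the carbon and H6 on the nitrogen. In the reactant these two hydrogens share no bond. The carbonyl oxygen is attached to C9 alone. The chain is attached to N6 through a methylene carbon, and a second methylene carbon carries the hydroxyl group at the chain's end. Neither the carbon-oxygen double bond nor any bond of the chain is among the bonds that change, and the methylene hydrogens and the hydroxyl hydrogen stay where they are drawn. Four bonds change in the same step. C9-H9 breaks and N6-H6 breaks, so each of the two heavy atoms gives up its hydrogen. H6-H9 forms, and the pair leaves as dihydrogen, `[H][H]`. N6-C9 rises to a double bond. At the saddle point the reacting atoms H9, C9, N6 and H6 form a ring of four atoms. The other product, `O=[C:9]=[N:6]CCO`, is an isocyanate: N6 now bears only the chain and its double bond to C9, and C9 bears two double bonds, one to N6 and one to oxygen, and no hydrogen. One neutral molecule thus gives two.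

Geometries from B3LYP-D3(BJ)/def2-SVP; on them electronic energies in the gas phase, barriers from the minimum at the reactant end of the path. 86.9 kcal/mol at M06-2X/def2-TZVP, 86.0 kcal/mol at ωB97M-V/def2-TZVP: this step's barrier moves by -0.9 kcal/mol between the two. That move has a median of -1.1 kcal/mol in its class (52 steps computed alike) and runs from -1.6 kcal/mol to -0.6 kcal/mol in eight of ten: this step lies inside that span. In eight of ten or more of these steps the class's median, added to the barrier at M06-2X/def2-TZVP, gave the barrier at ωB97M-V/def2-TZVP to within 0.5 kcal/mol: on a next step of the class computed alike allow for that much. For this step too the sum came within the allowance: 85.8 kcal/mol, 0.2 kcal/mol from its barrier at ωB97M-V/def2-TZVP; with nothing added the two barriers lie 0.9 kcal/mol apart; this step is itself among the 52 steps counted.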